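`C[S:3]CC1CC1.CC(=O)[CH2:8][Br:7]`

Let me look at what is drawn. S3 carries two carbon groups: a methyl group and a cyclopropylmethyl group. C8 is a methylene carbon. It carries Br7 and stands next to a carbonyl carbon, and that carbonyl carbon also carries a methyl group.

The step as drawn is `C[S:3]CC1CC1.CC(=O)[CH2:8][Br:7]>>CC(=O)[CH2:8][S@@+:3](C)CC1CC1.[Br-:7]`. The S3-C8 bond forms and the C8-Br7 bond breaks. On the right, S3 has three carbon groups and a formal positive charge, and Br7 is a free bromide anion.

The step drawn here, read from left to right, is a bimolecular alkylation of a sulfide by an alkyl halide to a sulfonium salt.

What could be expected from these structures alone? The forecaster reasoned that the carbonyl group beside C8 would lower the barrier to backside attack. It thought the orbital developing on C8 would overlap with the pi system of that carbonyl group. The forecaster judged that a primary carbon should offer small resistance. It assumed the cyclopropyl ring would act as a plain alkyl substituent with small influence on sulfur. Sulfur was thought to be a soft donor well matched to the carbon-bromine bond, and bromide was thought to be a good leaving group.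

The other end of the step got its own reasoning. The forecaster expected the cation and the free bromide to be well solvated by the continuum. It reasoned that sulfonium salts should be only moderately stable toward the reverse dealkylation. It expected small extra help from the carbonyl group to the cation, and it expected the step to run downhill.

Now I commit to a reference. Barriers are counted from the separated molecules; unless something else is named they are given in electronic energy, in a conductor-like polarizable continuum model of acetonitrile, at ωB97M-V/def2-TZVP//B3LYP-D3(BJ)/ma-def2-SVP (with p functions on hydrogen); the geometries were optimised in that medium too.

One saddle point has several barrier numbers, so I take them in order. The bare electronic energy comes first. The calculation gives a 13.3 kcal/mol barrier in electronic energy above the separated molecules at ωB97M-V/def2-TZVP//B3LYP-D3(BJ)/ma-def2-SVP (with p functions on hydrogen) in a conductor-like polarizable continuum model of acetonitrile. Concerning the barrier, the blind forecast of 14.0 kcal/mol for the barrier in electronic energy above the separated molecules at ωB97M-V/def2-TZVP//B3LYP-D3(BJ)/ma-def2-SVP (with p functions on hydrogen) in a conductor-like polarizable continuum model of acetonitrile came out 0.7 kcal/mol too high, which counts as a hit.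

I take zero-point energy next and land on a 13.6 kcal/mol barrier in electronic energy with zero-point energy above the separated molecules at ωB97M-V/def2-TZVP//B3LYP-D3(BJ)/ma-def2-SVP (with p functions on hydrogen) in a conductor-like polarizable continuum model of acetonitrile. Enthalpy is my next stop, with a 13.9 kcal/mol barrier in enthalpy above the separated molecules at ωB97M-V/def2-TZVP//B3LYP-D3(BJ)/ma-def2-SVP (with p functions on hydrogen) in a conductor-like polarizable continuum model of acetonitrile. Then I go to free energy and write down a 24.3 kcal/mol barrier in free energy (harmonic, 1 atm) above the separated molecules at ωB97M-V/def2-TZVP//B3LYP-D3(BJ)/ma-def2-SVP (with p functions on hydrogen) in a conductor-like polarizable continuum model of acetonitrile. The low modes are my next choice, and their treatment brings a 26.0 kcal/mol barrier in free energy (low modes after Grimme, 1 atm) above the separated molecules at ωB97M-V/def2-TZVP//B3LYP-D3(BJ)/ma-def2-SVP (with p functions on hydrogen) in a conductor-like polarizable continuum model of acetonitrile.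

One choice remains. The standard state is the reference concentration or pressure at which every dissolved species is counted in a free energy. Changing that reference, I reach a 22.4 kcal/mol barrier in free energy (harmonic, 1 M) above the separated molecules at ωB97M-V/def2-TZVP//B3LYP-D3(BJ)/ma-def2-SVP (with p functions on hydrogen) in a conductor-like polarizable continuum model of acetonitrile. With the low-mode treatment on that reference, I finish at a 24.1 kcal/mol barrier in free energy (low modes after Grimme, 1 M) above the separated molecules at ωB97M-V/def2-TZVP//B3LYP-D3(BJ)/ma-def2-SVP (with p functions on hydrogen) in a conductor-like polarizable continuum model of acetonitrile.

Now I ask where the step leads. The path shows a -7.6 kcal/mol reaction energy in electronic energy between the minima at the two ends of the path at B3LYP-D3(BJ)/ma-def2-SVP (with p functions on hydrogen) in a conductor-like polarizable continuum model of acetonitrile. It also shows a -7.7 kcal/mol reaction energy in electronic energy between the minima at the two ends of the path at ωB97M-V/def2-TZVP//B3LYP-D3(BJ)/ma-def2-SVP (with p functions on hydrogen) in a conductor-like polarizable continuum model of acetonitrile. The step has a -9.4 kcal/mol reaction energy in electronic energy between the separate, relaxed molecules of the two sides at ωB97M-V/def2-TZVP//B3LYP-D3(BJ)/ma-def2-SVP (with p functions on hydrogen) in a conductor-like polarizable continuum model of acetonitrile. The blind forecast of -6.0 kcal/mol for the reaction energy in electronic energy between the separate, relaxed molecules of the two sides at ωB97M-V/def2-TZVP//B3LYP-D3(BJ)/ma-def2-SVP (with p functions on hydrogen) in a conductor-like polarizable continuum model of acetonitrile came out 3.4 kcal/mol too high.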